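Start with what is drawn. In `CC(=O)/[CH:8]=[N+:4](/C)[O-:9]` the carbon C8 carries an acetyl group and one hydrogen, N4 carries a methyl group and a formal positive charge, and O9 carries the formal negative charge. In `C[C:3]([N+](=O)[O-])=[CH2:6]` the carbon C3 bears both a methyl and a nitro group, while C6 is a plain methylene end. The product `CC(=O)[C@@H:8]1[N:4](C)[O:9][C@@:3](C)([N+](=O)[O-])[CH2:6]1` is a five-membered ring. C8-C6 forms and O9-C3 forms. C8-N4 drops to a single bond and C6-C3 drops to a single bond. The saddle point located in the calculation is the endo one, with the acetyl carbonyl group s-trans to the C8-N4 double bond.

Before any number, the blind reasoning. The forecaster reasoned that the acetyl group and the nitro group leave both partners poor in electrons, so that the barrier should sit above that of a plain pair. It also expected a cost from the acetyl group giving up its conjugation as C8 becomes tetrahedral. For the reaction energy the forecaster argued that trading two pi bonds for two sigma bonds should release energy, and that the lost conjugation and the new quaternary carbon should take some of it back.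

Convention for my own later use: what follows is electronic energy at ωB97M-V/def2-TZVP on geometries from B3LYP-D3(BJ)/def2-SVP in the gas phase wherever nothing else is named, with each barrier counted from the separated molecules. For this addition the calculation gives a barrier of 8.3 kcal/mol in electronic energy above the separated molecules at ωB97M-V/def2-TZVP//B3LYP-D3(BJ)/def2-SVP in the gas phase. On the height of the climb: the blind forecast of 15.0 kcal/mol for the barrier in electronic energy above the separated molecules at ωB97M-V/def2-TZVP//B3LYP-D3(BJ)/def2-SVP in the gas phase lies 6.7 kcal/mol over the calculated value. The blind forecast of -30.0 kcal/mol for the reaction energy in electronic energy between the separate, relaxed molecules of the two sides at ωB97M-V/def2-TZVP//B3LYP-D3(BJ)/def2-SVP in the gas phase lies 8.1 kcal/mol over the calculated value.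

Next question: from where is the climb counted? With the other zero the same saddle point has a barrier of 16.8 kcal/mol in electronic energy above the complex of the two partners at ωB97M-V/def2-TZVP//B3LYP-D3(BJ)/def2-SVP in the gas phase. At the geometry's own level, counted from the complex of the two partners the barrier in electronic energy at B3LYP-D3(BJ)/def2-SVP in the gas phase is 11.1 kcal/mol higher than counted from the separated molecules. One caution: in a basis of this size each partner borrows the other's basis functions once the two are close, which lowers the complex and the transition state by a few kcal/mol against the separated molecules (basis-set superposition).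

Now the other levels on the same geometries: keeping the structures of the saddle point and of the minima on both sides as B3LYP-D3(BJ)/def2-SVP gave them, the barrier in electronic energy above the separated molecules in the gas phase is 3.0 kcal/mol at B3LYP-D3(BJ)/def2-SVP, 3.4 kcal/mol at B3LYP-D3(BJ)/6-31G(d), 8.9 kcal/mol at B3LYP-D3(BJ)/def2-TZVP, 7.6 kcal/mol at ωB97X-D/6-311+G(d,p) and 8.3 kcal/mol at ωB97M-V/def2-TZVP. Against the geometry's own level, set against B3LYP-D3(BJ)/def2-SVP, B3LYP-D3(BJ)/def2-TZVP//B3LYP-D3(BJ)/def2-SVP raises the barrier, counted from the separated molecules, by 6.0 kcal/mol, both in electronic energy in the gas phase. Changing the functional as well, set against B3LYP-D3(BJ)/def2-SVP, ωB97X-D/6-311+G(d,p)//B3LYP-D3(BJ)/def2-SVP raises the barrier, counted from the separated molecules, by 4.7 kcal/mol, both in electronic energy in the gas phase.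

Solvent models come at the end. For the polar medium, going from the gas phase to the SMD (solvation model based on density) continuum model of acetonitrile at B3LYP-D3(BJ)/def2-SVP, in electronic energy, raises the barrier, counted from the separated molecules, by 1.8 kcal/mol. For the other medium, going from the gas phase to the SMD (solvation model based on density) continuum model of toluene at B3LYP-D3(BJ)/def2-SVP, in electronic energy, raises the barrier, counted from the separated molecules, by 1.8 kcal/mol.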